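`COc1ccc([C:2]2=[CH:8][CH2:5][C:4](=[O:6])[C@@H:3]2C)cc1`

The carbonyl carbon C4 stands in a five-membered carbocycle between two ring carbons: the methylene carbon C5 on one side and, on the other, C3, which carries a methyl group and one hydrogen and is the stereocentre of the molecule. Next to C3 lies C2, which bears a para-methoxyphenyl group and is joined by a ring double bond to C8. The step as drawn is `COc1ccc([C:2]2=[CH:8][CH2:5][C:4](=[O:6])[C@@H:3]2C)cc1>>COc1ccc(/[C:2]([CH:8]=[CH2:5])=[CH:3]\C)cc1.[C-:4]#[O+:6]`. As drawn, from left to right, this step is a cheletropic loss of carbon monoxide from a cyclic ketone to a diene. The left side holds a single molecule, the ketone; the right side holds two, an open-chain diene and carbon monoxide. Two bonds are drawn as breaking, C5-C4 and C3-C4, the two ring bonds at the carbonyl carbon, and the ring is gone on the product side. C4-O6, a double bond in the ketone, is drawn as a triple bond in carbon monoxide, with a formal negative charge on C4 and a formal positive charge on O6. C5-C8 rises to a double bond, and C2-C3 rises to a double bond as well. C8-C2 drops to a single bond, and it links the two double bonds of the diene. C5 is a terminal methylene carbon of that diene, and the para-methoxyphenyl group sits on the inner diene carbon C2. The stereocentre at C3 is gone; in its place, the new C2-C3 double bond is drawn with a fixed geometry, the methyl group on C3 standing cis to the para-methoxyphenyl group on C2. For both reaction energies the reactant side's energy is taken off the product side's: a difference between the separate, relaxed molecules of the two sides; everything here is at B3LYP-D3(BJ)/def2-SVP in the gas phase, the geometries and harmonic frequencies too; throughout this class one molecule becomes two. The electronic reaction energy of this step, 31.0 kcal/mol, becomes 26.6 kcal/mol with zero-point energy: the correction amounts to -4.4 kcal/mol. The correction is a change in zero-point energy, the energy that every vibration keeps even at absolute zero: where one molecule splits, some of its vibrations turn into translation and rotation of the two parts, which takes from the product side's zero-point energy. For the 8,144 computed steps of whatever class in which one molecule becomes two, the largest with 24 non-hydrogen atoms, the median of the corrections is -3.8 kcal/mol and four in five fall between -5.0 kcal/mol and -2.4 kcal/mol; a step of an unknown class can go by this: take 3.8 kcal/mol off its electronic reaction energy, give or take 1.4 kcal/mol. Narrowed to this class (454 counted steps) the median correction is -4.1 kcal/mol and four in five fall between -4.3 kcal/mol and -3.8 kcal/mol; this step lies under that range. The reaction energy with zero-point energy of a further step of this class is estimated by its electronic reaction energy less 4.1 kcal/mol, the margin being 0.3 kcal/mol, as far as that range reaches from the median; both margins are on the correction between the two kinds of energy, neither on the level's own error. On this step the coarser rule gives 27.2 kcal/mol against 26.6 kcal/mol computed: 0.6 kcal/mol apart, inside the coarser rule's margin of 1.4 kcal/mol. With the class known, 31.0 kcal/mol less 4.1 kcal/mol comes to 26.9 kcal/mol, which leaves 0.3 kcal/mol to the computed 26.6 kcal/mol, inside the class's margin of 0.3 kcal/mol; on this step the class's rule is the closer of the two; a step beyond the end of the class's range that lies nearer the median can still lie inside the class's margin, which is that range's longer side. With the geometries unchanged, a better level, ωB97M-V/def2-TZVP, gives this step an electronic reaction energy of +25.6 kcal/mol.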